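The bonds to be made and broken in this step stand in the labels of `CN[C:2](=O)[CH2:3][OH:9]>>CN[CH:2]=O.[O:9]=[CH2:3]`. The steps of its class are taken from two public data sets and computed anew: those in which the same pattern of bonds between the same elements forms, breaks and changes in order. One bond is made, C2-H9, and two are broken, O9-H9 and C2-C3. The reactant is a secondary amide with a hydroxyl group on the carbon next to its carbonyl carbon. Its nitrogen bears a methyl group and one hydrogen. The carbonyl carbon C2 is joined to that nitrogen, to the carbonyl oxygen and to the methylene carbon C3. C3 bears two hydrogens and the hydroxyl oxygen O9, and O9 bears the hydroxyl hydrogen H9. The four named atoms therefore lie in a chain that runs from C2 through C3 and O9 to H9, and the new bond joins the two ends of that chain. The carbon-nitrogen bond of the amide and its carbon-oxygen double bond are drawn alike on both sides, and neither stands among the bonds that change. At the saddle point the reacting atoms C2, C3, O9 and H9 form a ring of four atoms. One molecule enters the step and two leave it. C3-O9 rises to a double bond, which makes the fragment holding C3 and O9 formaldehyde, with the two hydrogens still on C3. The other fragment is a formamide, in which C2 now bears the former H9 where the reactant had C3, and the methyl group stays on nitrogen.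

Both barriers are electronic energies in the gas phase, counted from the minimum at the reactant end of the path, on geometries from B3LYP-D3(BJ)/def2-SVP. At B3LYP/def2-SVP this step's barrier is 95.5 kcal/mol, at B3LYP-D3(BJ)/def2-SVP 95.3 kcal/mol: a move by -0.2 kcal/mol. The 194 steps of its class computed alike show 0.0 kcal/mol in the median for that change, eight of ten between -0.4 kcal/mol and +0.4 kcal/mol: this step lies inside that span. Between B3LYP/def2-SVP and B3LYP-D3(BJ)/def2-SVP the class's median move is small, 0.0 kcal/mol: on a next step of this class computed alike it is the allowance that counts: 0.4 kcal/mol around the barrier at B3LYP/def2-SVP with the median added, as in eight of ten or more of these steps. This step's own sum, 95.5 kcal/mol, misses its barrier at B3LYP-D3(BJ)/def2-SVP by 0.2 kcal/mol: within the allowance; without the median added the miss is 0.2 kcal/mol; this step is one of the 194 steps counted.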